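`[CH2:3]=[CH:5][CH:6]=[CH2:7].N#C/[CH:2]=[CH:9]/Cl`

Two carbon-carbon bonds have to be made here: C3-C2 forms and C7-C9 forms, each joining a methylene end of the diene `[CH2:3]=[CH:5][CH:6]=[CH2:7]` to one carbon of the alkene `N#C/[CH:2]=[CH:9]/Cl`. Nothing is cut outright. As drawn, C3-C5 drops to a single bond, C6-C7 drops to a single bond and C2-C9 drops to a single bond, while C5-C6 rises to a double bond. The product `N#C[C@H:2]1[CH2:3][CH:5]=[CH:6][CH2:7][C@@H:9]1Cl` is a cyclohexene that carries the cyano group on C2 and the chlorine on the neighbouring C9.

At the saddle point the reacting atoms form a ring of six, and the approach that was located is the exo one. For someone who wants to use such a result, the questions are plain. How high is the climb from the two free molecules to that saddle point? What does the ring closure give back? And how much does each answer depend on the level that is named beside it?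

Before any energy, the convention: the level is B3LYP-D3(BJ)/def2-SVP in the gas phase and the energies are given in electronic energy, unless something else is named; a barrier is counted from the separated molecules. The saddle point and the minima on both sides were optimised there, and every other level is a single point on those structures. For the climb, the calculation finds a 14.1 kcal/mol barrier in electronic energy above the separated molecules at B3LYP-D3(BJ)/def2-SVP in the gas phase. The return on closing the ring is a reaction energy of -47.7 kcal/mol in electronic energy between the separate, relaxed molecules of the two sides at B3LYP-D3(BJ)/def2-SVP in the gas phase.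

What comes out when the same method is paired with the triple-zeta basis set? The answer for the saddle point is a 17.1 kcal/mol barrier in electronic energy above the separated molecules at B3LYP-D3(BJ)/def2-TZVP//B3LYP-D3(BJ)/def2-SVP in the gas phase. Set against the geometry's own level, in electronic energy in the gas phase, the change from B3LYP-D3(BJ)/def2-SVP to B3LYP-D3(BJ)/def2-TZVP//B3LYP-D3(BJ)/def2-SVP raises the barrier, counted from the separated molecules, by 3.0 kcal/mol. For the cyclohexene, this level has a reaction energy of -40.4 kcal/mol in electronic energy between the separate, relaxed molecules of the two sides at B3LYP-D3(BJ)/def2-TZVP//B3LYP-D3(BJ)/def2-SVP in the gas phase.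

Next in line is the second triple-zeta level, built on another method. Here the computed result is a 14.5 kcal/mol barrier in electronic energy above the separated molecules at PBE0-D3(BJ)/def2-TZVP//B3LYP-D3(BJ)/def2-SVP in the gas phase. As for the difference, in electronic energy in the gas phase, the change from B3LYP-D3(BJ)/def2-SVP to PBE0-D3(BJ)/def2-TZVP//B3LYP-D3(BJ)/def2-SVP moves the barrier, counted from the separated molecules, by 0.4 kcal/mol, which counts as about the same. The product side comes with a reaction energy of -51.4 kcal/mol in electronic energy between the separate, relaxed molecules of the two sides at PBE0-D3(BJ)/def2-TZVP//B3LYP-D3(BJ)/def2-SVP in the gas phase.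

The remaining level differs from the starting one in both method and basis set. For the ring closure it returns a reaction energy of -50.9 kcal/mol in electronic energy between the separate, relaxed molecules of the two sides at M06-2X/6-311+G(d,p)//B3LYP-D3(BJ)/def2-SVP in the gas phase. The saddle point stands at a 16.6 kcal/mol barrier in electronic energy above the separated molecules at M06-2X/6-311+G(d,p)//B3LYP-D3(BJ)/def2-SVP in the gas phase. Held against the level of the geometry, in electronic energy in the gas phase, the change from B3LYP-D3(BJ)/def2-SVP to M06-2X/6-311+G(d,p)//B3LYP-D3(BJ)/def2-SVP raises the barrier, counted from the separated molecules, by 2.5 kcal/mol.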